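The forecaster could see the drawn structures and the bonds that change; it could not see a single energy or distance of the calculation. The step is `COC(=O)[C:2]1=[CH:4][C@@H:5]2[C:1](=O)[O:11][C@H:7]1[C:8](c1ncco1)=[CH:10]2>>COC(=O)[c:2]1[cH:4][cH:5][cH:10][c:8](-c2ncco2)[cH:7]1.O=[C:1]=[O:11]`. The step drawn here, read from left to right, is a retro-Diels-Alder loss of carbon dioxide from the bicyclic adduct of a 2-pyrone and an alkyne.

What does the drawing itself settle? The reactant holds a six-membered carbon ring, spanned by a bridge of two atoms. In that ring the double bonds are C4-C2 and C10-C8. C5 and C7 are the bridgeheads: C5 carries C1, C7 carries O11, and C1 and O11 are joined, with a carbonyl oxygen on C1. C2 bears the ester group and C8 the oxazolyl group. To reach the right-hand side, C5-C1 and C7-O11 must break, which frees carbon dioxide and leaves a benzene ring with the ester group and the oxazolyl group on it. What the drawing leaves open is how much this costs and what the molecule looks like at the top of the climb. Three questions remain: how high, how long, and where on the path?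

The forecaster reasoned that both breaking bonds should be allylic in character. It thought the growing benzene ring should stabilise the transition state. It judged that the ester group and the oxazolyl group should lower the barrier a little through conjugation. The forecaster expected both bonds at the transition state to be stretched well past bonding distance and still unbroken. It reasoned that the carbon-oxygen distance should come out the shorter of the two because that bond should start out shorter. It reasoned that even a strongly exergonic step should pay for two sigma bonds before the new ring pays back, so the transition state should be central.

What does the calculation have to say, point by point? Is there one saddle point to ask about, or several? The optimised transition state has a single imaginary frequency of 612i cm-1, and the path has a single stage. Before any height can be quoted, its terms have to be fixed: barriers are counted from the minimum at the reactant end of the path; unless something else is named they are given in free energy (harmonic, 1 atm), in the gas phase, at ωB97M-V/def2-TZVP//B3LYP-D3(BJ)/def2-SVP.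

How high, then? The climb comes out as a 16.9 kcal/mol barrier in free energy (harmonic, 1 atm) above the minimum at the reactant end of the path at ωB97M-V/def2-TZVP//B3LYP-D3(BJ)/def2-SVP in the gas phase. The blind forecast of 27.0 kcal/mol for the barrier in free energy (harmonic, 1 atm) above the minimum at the reactant end of the path at ωB97M-V/def2-TZVP//B3LYP-D3(BJ)/def2-SVP in the gas phase lies 10.1 kcal/mol over the calculated value. And what lies at the far end of the path? The calculation has a -54.5 kcal/mol reaction energy in free energy (harmonic, 1 atm) between the minima at the two ends of the path at ωB97M-V/def2-TZVP//B3LYP-D3(BJ)/def2-SVP in the gas phase for the whole step.

How long are the two breaking bonds at the top? C5-C1 starts from a C5-C1 distance of 1.56 Å at the reactant end of the path and reaches a C5-C1 distance of 1.80 Å at the transition state. The forecast of 2.18 Å for C5-C1 is 0.38 Å longer than the calculated value. The computed structures hold a C7-O11 distance of 1.46 Å at the reactant end of the path and a C7-O11 distance of 1.88 Å at the transition state. On the carbon-oxygen distance, the forecast of 2.05 Å for C7-O11 is 0.17 Å longer than the calculated value. The guess that this distance would come out the shorter does not hold: at the transition state C7-O11 is longer than C5-C1. How is the motion over the saddle shared out between them? C5-C1 makes up 49% of the stretching of the two breaking bonds in the imaginary mode, and C7-O11 makes up 51% of the stretching of the two breaking bonds in the imaginary mode.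

What do the bonds themselves say? By bond order is meant the Wiberg bond order in the IAO basis, by charge the IAO charge, at B3LYP-D3(BJ)/def2-SVP. The bond order of C5-C1 at the transition state, 0.60, is larger than that of C7-O11, 0.48. Inside the carbon ring, the drawn double bonds stand as C4-C2 with a bond order of 1.61 at the transition state and C10-C8 with a bond order of 1.60. The drawn single bonds at C5 show C5-C4 with a bond order of 1.13 and C5-C10 with a bond order of 1.12. Those at C7 show C2-C7 with a bond order of 1.14 and C7-C8 with a bond order of 1.13. In the bridge, the link that stays has O11-C1 with a bond order of 1.41.

What of the charges in the bridge? O11 has a charge of -0.33 e on O11 at the reactant end of the path and a charge of -0.38 e on O11 at the transition state. C1 has a charge of 0.52 e on C1 at the reactant end of the path and a charge of 0.54 e on C1 at the transition state.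

Where on the path, then, does the saddle point lie? C5-C1 stands at 33% of its change in bond order, and C7-O11 stands at 47% of its change in bond order. The two breaking bonds have made 40% of their change in bond order on average, with a synchronicity of 0.83 at the transition state. The blind forecast that the transition state would be central holds: the saddle point is central.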